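`CO/C(C)=[C:9](\[NH2+:2]c1ccc(Cl)cc1)[O-:3].[OH2:1]`

Let us begin with the left-hand side of this step, and you will see at once what sits on the reacting atoms. N2 carries a chlorophenyl ring, two hydrogens, H2 among them, and a formal positive charge. N2 is bonded to C9. C9 also holds O3, which bears the formal negative charge, and C9 is double-bonded to a carbon with a methoxy group and a methyl group on it. Next to this molecule stands one water molecule: O1 with its two hydrogens, H1 among them.

Here is the step as drawn: `CO/C(C)=[C:9](\[NH2+:2]c1ccc(Cl)cc1)[O-:3].[OH2:1]>>CO/C(C)=[C:9](\[NH:2]c1ccc(Cl)cc1)[OH:3].[OH2:1]`

The step drawn here, read from left to right, is a proton transfer step of an addition of a nitrogen nucleophile to a heterocumulene (the proton moves in the zwitterion over one relay molecule).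

Now read the two sides against each other. What has happened to H2? It sits on N2 on the left and on O1 on the right. And H1? It sits on O1 on the left and on O3 on the right. Two bonds form, H2-O1 and O3-H1, and two break, H2-N2 and O1-H1. On the right you find no formal charges, N2 keeps one hydrogen, and the water molecule is again a water molecule, with a different hydrogen in it. The drawing leaves the heights and the timing open, and for those you need the calculation.

What follows is electronic energy at B3LYP-D3(BJ)/ma-def2-SVP (with p functions on hydrogen) in a conductor-like polarizable continuum model of water, with each barrier counted from the complex of the two partners, wherever nothing else is named; the geometries were optimised in that medium too. By bond order is meant the Wiberg bond order in the IAO basis, by charge the IAO charge.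

Follow the computed path with your eye on H1 between O1 and O3, and on H2 between N2 and O1. At 24% of the stretch of the path in which the bonds change, the electronic energy at B3LYP-D3(BJ)/ma-def2-SVP (with p functions on hydrogen) in a conductor-like polarizable continuum model of water is 3.2 kcal/mol above the complex of the two partners, with H2-O1 at 1.52 Å (bond order 0.19), O3-H1 at 1.43 Å (0.24), H2-N2 at 1.08 Å (0.68), O1-H1 at 1.04 Å (0.63).

Where does the transition state lie? 37% of the stretch of the path in which the bonds change lies before the transition state.

How high is it? The calculation gives a barrier that comes to 6.7 kcal/mol above the complex of the two partners, in electronic energy at B3LYP-D3(BJ)/ma-def2-SVP (with p functions on hydrogen) in a conductor-like polarizable continuum model of water. Beside it stands a barrier that comes to 7.6 kcal/mol above the complex of the two partners, in electronic energy at ωB97M-V/def2-TZVP//B3LYP-D3(BJ)/ma-def2-SVP (with p functions on hydrogen) in a conductor-like polarizable continuum model of water.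

How far have the four bonds come at that point? The four forming and breaking bonds have made 42% of their change in bond order at the transition state, on average: by that measure (under 40% early, over 60% late) it is central; where it lies on the way, in per cent of the stretch, is another measure. The path runs in one stage.

Do the bonds change together or one after the other? Along the path O3-H1 and O1-H1 change together. For H1 you can put a place on each of its two bonds: O3-H1 has made half of its change by 35% of the stretch of the path in which the bonds change, and O1-H1 has made half of its change by 36% of that stretch. Now take H2: H2-O1 has made half of its change by 44% of that stretch, and H2-N2 has made half of its change by 45% of that stretch.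

How do the two new bonds stand against each other at the transition state? At the transition state, O3-H1 is further along than H2-O1.

And the two bonds to H2? At the transition state, H2-O1 and H2-N2 are about equally far along.

Move on past the transition state and look again at H2 on O1 and H1 on O3. At 78% of the stretch of the path in which the bonds change, the electronic energy at B3LYP-D3(BJ)/ma-def2-SVP (with p functions on hydrogen) in a conductor-like polarizable continuum model of water is 7.3 kcal/mol below the complex of the two partners, with H2-O1 at 0.99 Å (bond order 0.74), O3-H1 at 0.99 Å (0.71), H2-N2 at 1.76 Å (0.13), O1-H1 at 1.64 Å (0.15). The path goes on beyond the point at 78% of that stretch: the energy there is still 3.7 kcal/mol above the minimum at the product end of the path. The step has a reaction energy that comes to -11.0 kcal/mol between the minima at the two ends of the path, in electronic energy at B3LYP-D3(BJ)/ma-def2-SVP (with p functions on hydrogen) in a conductor-like polarizable continuum model of water.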